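`C[C:8]1=[CH:5][CH2:6][S:10](=O)(=O)[CH2:2][CH:1]=[C:9]1c1ccc(F)cc1`

The bonds C6-S10 and C2-S10 have to break in `C[C:8]1=[CH:5][CH2:6][S:10](=O)(=O)[CH2:2][CH:1]=[C:9]1c1ccc(F)cc1>>C/[C:8]([CH:5]=[CH2:6])=[C:9](\c1ccc(F)cc1)[CH:1]=[CH2:2].O=[S:10]=O`: what does this step do to its atoms, and what barrier does it carry?

As drawn, from left to right, this step is a cheletropic loss of sulfur dioxide from a 2,7-dihydrothiepine 1,1-dioxide to a hexa-1,3,5-triene whose middle double bond is cis along the chain. In the triene that forms, the chain runs cis through the middle double bond, so the two other groups on that bond, one of them a methyl group, stand cis to each other; whether the bond is labelled E or Z depends only on the priority ranks of its groups.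

The reactant is a seven-membered ring of one sulfur atom and six carbon atoms, read round as S10, C2, C1, C9, C8, C5, C6. S10 bears two oxygen atoms by double bonds and is joined to C2 and C6, which are both methylene groups. C1 and C5 each bear one hydrogen atom. C9 bears a phenyl ring with a fluorine atom in the para position, and C8 bears a methyl group. The ring holds two carbon-carbon double bonds, C9-C1 and C5-C8, and the single bond C8-C9 stands between them.

Those two bonds to sulfur are the only ones that are lost outright, and no new single bond forms anywhere in the step. In the open chain that results, C6-C5 rises to a double bond and C1-C2 rises to a double bond, and C2 and C6 are now terminal methylene ends that bear no sulfur. C8-C9 rises to a double bond at the middle of the chain, while C5-C8 and C9-C1 each drop to a single bond. The second product is sulfur dioxide, made up of S10 and its two oxygen atoms. Reactant and both products are neutral.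

Counted from the reactant at its lowest located minimum: electronic energies, gas phase, geometries from B3LYP-D3(BJ)/def2-SVP throughout. Between M06-2X/def2-TZVP and ωB97M-V/def2-TZVP this step's barrier moves by +3.0 kcal/mol: from 37.0 kcal/mol to 40.0 kcal/mol. Among the 109 steps of its class computed alike the median move is +2.7 kcal/mol; between +2.5 kcal/mol and +3.0 kcal/mol lie eight of ten: this step lies at the upper edge of that span. For a next step computed alike expect the barrier at ωB97M-V/def2-TZVP within 0.3 kcal/mol of its barrier at M06-2X/def2-TZVP plus the class's median: in the class itself that held for eight of ten or more of the steps. If nothing is added, this step's barrier at M06-2X/def2-TZVP is 3.0 kcal/mol off the one at ωB97M-V/def2-TZVP; adding the median gives 39.7 kcal/mol and leaves 0.3 kcal/mol: within the allowance. This step is itself among the 109 steps counted.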